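I read the drawing before anything else: `O=c1o[cH:1][cH:4][cH:6][c:3]1Cl.O=[N+]([O-])c1ccc([C:2]#[CH:8])cc1>>O=C1O[C@@H:1]2[CH:4]=[CH:6][C@@:3]1(Cl)[C:2](c1ccc([N+](=O)[O-])cc1)=[CH:8]2`. The ring partner is `O=c1o[cH:1][cH:4][cH:6][c:3]1Cl`, and this drawn ring has six ring atoms. C3 carries the chlorine and sits next to the carbonyl carbon. C1 is bonded to the ring oxygen. The alkyne here is `[CH:8]#[C:2]c1ccc([N+](=O)[O-])cc1`, and the alkyne of the other member is `[CH:8]#[C:2]C(C)(C)C`. C8 carries a hydrogen in both. Two bonds form, C3-C2 and C1-C8. One member has 4-nitrophenyl on C2, and the other has tert-butyl there. Nothing else differs. The group that varies sits directly on a reacting atom.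

The forecaster reasoned that a nitro-bearing aryl ring on C2 would spread out radical or anionic character on an alkyne carbon that trailed. The forecaster thought the tert-butyl group would offer no such conjugation. The forecaster expected that group to push against the chlorine on C3 and raise the barrier. The forecaster concluded that the 4-nitrophenyl member would have the lower barrier, and it guessed how wide the gap would be.

Before any number, what follows is electronic energy at ωB97M-V/def2-TZVP on geometries from B3LYP-D3(BJ)/def2-SVP in the gas phase wherever nothing else is named, with each barrier counted from the separated molecules. On the ordering of the two members, the blind forecast that the 4-nitrophenyl member would have the lower barrier holds: the barrier in electronic energy above the separated molecules at ωB97M-V/def2-TZVP//B3LYP-D3(BJ)/def2-SVP in the gas phase for the 4-nitrophenyl member, 20.6 kcal/mol, is lower than that for the tert-butyl member, 24.4 kcal/mol. The blind forecast of 4.0 kcal/mol for the gap by which the 4-nitrophenyl member would lie below the other, both barriers taken in electronic energy above the separated molecules at ωB97M-V/def2-TZVP//B3LYP-D3(BJ)/def2-SVP in the gas phase, came out 0.2 kcal/mol too large, which counts as a hit. I fix the effect of the swap from tert-butyl to 4-nitrophenyl: the barrier in electronic energy above the separated molecules at ωB97M-V/def2-TZVP//B3LYP-D3(BJ)/def2-SVP in the gas phase of the 4-nitrophenyl member lies 3.8 kcal/mol below that of the tert-butyl member.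

Now I look at each saddle point. I take C3-C2 next, the bond at the changed carbon. C3-C2 at the transition state of the 4-nitrophenyl member, 2.78 Å, is longer than that bond at the transition state of the tert-butyl member, 2.71 Å. The other new bond is C1-C8. For anything on bond progress, bond orders are Wiberg bond orders in the IAO basis, at B3LYP-D3(BJ)/def2-SVP. The two members are about the same in the C1-C8 distance and the mean share of their change in bond order that the two forming bonds have made, all at the transition state.

Which forming bond has come further in each member? C1-C8 is further along than C3-C2 at the transition state of the tert-butyl member, and C1-C8 is further along than C3-C2 at the transition state of the 4-nitrophenyl member. How evenly do the two bonds change? The synchronicity at the transition state of the 4-nitrophenyl member, 0.46, is smaller than that at the transition state of the tert-butyl member, 0.62. Where on the path do the two saddle points stand? The transition state is early in both members. Where does the step end? The reaction energy in electronic energy between the separate, relaxed molecules of the two sides at ωB97M-V/def2-TZVP//B3LYP-D3(BJ)/def2-SVP in the gas phase for the 4-nitrophenyl member, -36.6 kcal/mol, is lower than that for the tert-butyl member, -35.0 kcal/mol.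

I close the barrier question with a second pair: the barrier in electronic energy above the separated molecules at B3LYP-D3(BJ)/def2-SVP in the gas phase for the 4-nitrophenyl member, 12.3 kcal/mol, is lower than that for the tert-butyl member, 17.6 kcal/mol.

Does the C3-C2 distance at the transition state go with the barrier in this pair?

In this pair the lower barrier in electronic energy above the separated molecules at ωB97M-V/def2-TZVP//B3LYP-D3(BJ)/def2-SVP in the gas phase goes with the longer C3-C2 distance at the transition state.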